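`C[C:6]([CH3:10])=[CH:4][CH-:9][N+:2]#[C:7]c1cccc(C#N)c1`

C6 carries two methyl groups, and C10 is the carbon of one of them. H10 is one of the hydrogens on C10. C6 is double-bonded to C4, and C4 is joined to C9, which bears the formal negative charge. N2 bears the formal positive charge and is triple-bonded to C7. C7 carries a benzene ring, and that ring has a cyano group in the meta position. Here is the step as drawn: `C[C:6]([CH3:10])=[CH:4][CH-:9][N+:2]#[C:7]c1cccc(C#N)c1>>C[C:6](=[CH2:10])/[CH:4]=[CH:9]\[N:2]=[CH:7]\c1cccc(C#N)c1`. As drawn, from left to right, this step is a [1,6] shift of hydrogen from a methyl group, cis to the dipole on the far carbon of the vinyl group, to the nitrile carbon of a C-vinyl nitrile ylide, giving a 2-azatriene.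

I follow the atoms. H10 leaves C10 and lands on C7, so H10-C7 forms and H10-C10 breaks. I read the rest off the two drawings. C10-C6 rises to a double bond. C6-C4 drops to a single bond. C4-C9 rises to a double bond. N2-C7 drops from a triple to a double bond. The product carries no formal charges.

Now I set out what I need. How high is the saddle point above the reactant? What happens to that figure when I change the kind of energy? Where does the step end?

I fix the convention before any figure. The setting, unless another is named: electronic energy, ωB97M-V/def2-TZVP//B3LYP-D3(BJ)/def2-SVP, the gas phase, with a barrier measured from the reactant at its lowest located minimum. The calculation finds a 15.6 kcal/mol barrier in electronic energy above the reactant at its lowest located minimum at ωB97M-V/def2-TZVP//B3LYP-D3(BJ)/def2-SVP in the gas phase. I start from this bare figure and take one term at a time.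

Zero-point energy is the vibrational energy that a molecule retains in its lowest vibrational state. With that term included, the saddle point stands at a 13.4 kcal/mol barrier in electronic energy with zero-point energy above the reactant at its lowest located minimum at ωB97M-V/def2-TZVP//B3LYP-D3(BJ)/def2-SVP in the gas phase. Put as a shift, the barrier, counted from the reactant at its lowest located minimum, falls by 2.2 kcal/mol when electronic energy with zero-point energy takes the place of electronic energy at B3LYP-D3(BJ)/def2-SVP in the gas phase.

One term further, I have a 12.5 kcal/mol barrier in enthalpy above the reactant at its lowest located minimum at ωB97M-V/def2-TZVP//B3LYP-D3(BJ)/def2-SVP in the gas phase. Put as a shift, the barrier, counted from the reactant at its lowest located minimum, falls by 3.1 kcal/mol when enthalpy takes the place of electronic energy at B3LYP-D3(BJ)/def2-SVP in the gas phase.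

The saddle point then comes out at a 15.2 kcal/mol barrier in free energy (harmonic, 1 atm) above the reactant at its lowest located minimum at ωB97M-V/def2-TZVP//B3LYP-D3(BJ)/def2-SVP in the gas phase. As a shift, the barrier, counted from the reactant at its lowest located minimum, moves by 0.4 kcal/mol when free energy (harmonic, 1 atm) takes the place of electronic energy at B3LYP-D3(BJ)/def2-SVP in the gas phase: the two values count as about the same. I change the treatment of the low modes, and I have a 14.7 kcal/mol barrier in free energy (low modes after Grimme, 1 atm) above the reactant at its lowest located minimum at ωB97M-V/def2-TZVP//B3LYP-D3(BJ)/def2-SVP in the gas phase.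

Last comes the standard state. The harmonic figure becomes a 15.2 kcal/mol barrier in free energy (harmonic, 1 M) above the reactant at its lowest located minimum at ωB97M-V/def2-TZVP//B3LYP-D3(BJ)/def2-SVP in the gas phase. The figure with the low modes after Grimme becomes a 14.7 kcal/mol barrier in free energy (low modes after Grimme, 1 M) above the reactant at its lowest located minimum at ωB97M-V/def2-TZVP//B3LYP-D3(BJ)/def2-SVP in the gas phase.

That leaves the end of the path. The step shows a -18.9 kcal/mol reaction energy in electronic energy between the minima at the two ends of the path at B3LYP-D3(BJ)/def2-SVP in the gas phase. The step shows a -23.9 kcal/mol reaction energy in electronic energy between the minima at the two ends of the path at ωB97M-V/def2-TZVP//B3LYP-D3(BJ)/def2-SVP in the gas phase.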